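How far along its path does the saddle point of this step lie, and where does that stand among steps of its kind?

Good question, and we can answer it from the drawing upward, so begin with the groups that sit on the reacting atoms as drawn: `[CH:5]#[N+:4][NH-:7].C/[CH:9]=[N:6]/c1ccccc1>>C[C@@H:9]1[NH:7][N:4]=[CH:5][N:6]1c1ccccc1`. In the left-hand molecule the chain of atoms runs C5, N4, N7. C5 carries one hydrogen and no other group, and a triple bond joins it to N4. N4 carries a formal positive charge and has no substituent of its own. N7 carries a formal negative charge and one hydrogen. Both ends of this chain therefore bear hydrogen, and neither bears a carbon group.

In the right-hand molecule a double bond joins C9 to N6. C9 carries a methyl group and one hydrogen. N6 carries a phenyl ring and no hydrogen. Around the reacting atoms of the whole pair, then, you find two groups other than hydrogen: the methyl group on C9 and the phenyl ring on N6.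

As drawn, from left to right, this step is a 1,3-dipolar cycloaddition of a nitrile imine to an imine.

Now follow the atoms across the arrow, one at a time. C5-N6 forms, joining the carbon end of the nitrile imine to the nitrogen of the imine. N7-C9 forms, joining the nitrogen end of the nitrile imine to the carbon of the imine. Each end of the three-atom chain thus finds one end of the double bond. The triple bond C5-N4 is drawn as a double bond in the product, and N6-C9 drops to a single bond. No bond is drawn as broken: each pair of atoms joined on the left stays joined on the right.

The product is a five-membered ring. Walk around it and you meet N7 bonded to C9, C9 to N6, N6 to C5, C5 to N4, and N4 back to N7. It is drawn with no formal charges. The methyl group and the hydrogen stay on C9, which is a stereocentre in the product. N7 and C5 each keep their hydrogen, N6 keeps its phenyl ring, and N4 still has no substituent.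

At the saddle point, C5, N4, N7, C9 and N6 form a ring of five atoms.

At B3LYP-D3(BJ)/def2-SVP in the gas phase: electronic energies, counted from the complex of the two partners; a bond's progress is the share made of its change in Wiberg bond order between the path's two ends. 10.0 kcal/mol is the barrier, -51.4 kcal/mol the reaction energy. At the saddle point C5-N6 measures 2.00 Å (bond order 0.37) and N7-C9 measures 2.58 Å (bond order 0.12). There the two forming bonds have come 22% of their way on the mean; in its class, 39 steps computed alike, the median is 21% and eight of ten lie between 19% and 24%: this step lies inside that span. Cut in two at their median reaction energy, -52.4 kcal/mol, these steps part so: the more downhill half has its saddle points at a median of 20%, the other half at 22%: 2 points apart, the more downhill half the less far along, but step by step the tie is weak (a correlation of +0.39 between reaction energy and progress; under +0.50): in this class the two halves do not part clearly; this step is of the less downhill half. Over 154 classes computed alike the classes' saddle points lie at a median of 26% in the most downhill third of the classes, by their median reaction energies (-108.0 kcal/mol to -35.0 kcal/mol), of 39% in the middle third and of 51% in the third at the uphill end (-10.0 kcal/mol to +38.3 kcal/mol); this step's class, at -52.4 kcal/mol, stands in the first third; for related steps textbooks know this direction, the more downhill the earlier the saddle point, as the Hammond postulate. A next step of this step's class has 3 points to allow for around the class's median: eight of ten or more of its steps keep within that.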